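`CC(C)/[CH:4]=[S+:7]/[O-:3].C[C:6](C)=[CH:5]C(F)F>>CC(C)[C@H:4]1[S:7][O:3][C:6](C)(C)[C@H:5]1C(F)F`

`CC(C)/[CH:4]=[S+:7]/[O-:3].C[C:6](C)=[CH:5]C=O>>CC(C)[C@@H:4]1[S:7][O:3][C:6](C)(C)[C@@H:5]1C=O`

The two reactions drawn here belong to one class: read from left to right, each is a 1,3-dipolar cycloaddition of a sulfine (a thiocarbonyl oxide) to an alkene.

The difluoromethyl member and the formyl member share one sulfine and one framework of the alkene. In the sulfine, C4 carries an isopropyl group and a hydrogen and is double-bonded to S7, which bears the formal positive charge; S7 is singly bonded to O3, which bears the formal negative charge. In each alkene, C6 carries two methyl groups and is double-bonded to C5, which carries a hydrogen and one further group. Two bonds form in each reaction: C4-C5 joins the carbon of the sulfine to the hydrogen-bearing alkene carbon, and O3-C6 joins the oxygen of the sulfine to the dimethyl-substituted alkene carbon. C4-S7 drops to a single bond and C5-C6 drops to a single bond; no atom leaves either molecule. The one group changed is the group on C5: difluoromethyl in the difluoromethyl member, formyl in the formyl member. C5 is one end of the new bond C4-C5, so the changed group stands directly on a reacting atom. Each product is an uncharged five-membered ring running C4, S7, O3, C6, C5, with the isopropyl group on C4, the two methyl groups on C6 and the changed group on C5.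

A barrier means, for both members, the height above the separated molecules; gaps of 1.0 kcal/mol or less are left uncalled; each structure is the one optimised at B3LYP-D3(BJ)/def2-SVP, whatever the level of its energy; the numbers compared are electronic energies in the gas phase.

At M06-2X/def2-TZVP one finds a barrier of 15.9 kcal/mol for the difluoromethyl member and of 12.8 kcal/mol for the formyl member, a gap of 3.1 kcal/mol with the formyl member as the lower.

At ωB97M-V/def2-TZVP the barrier is 16.1 kcal/mol for the difluoromethyl member and 13.3 kcal/mol for the formyl member, a gap of 2.8 kcal/mol with the formyl member as the lower.

Between M06-2X/def2-TZVP and ωB97M-V/def2-TZVP the two barriers move by +0.2 kcal/mol (the difluoromethyl member) and +0.5 kcal/mol (the formyl member); taken as the formyl member's barrier less the difluoromethyl member's, the gap is -3.1 kcal/mol at M06-2X/def2-TZVP and -2.8 kcal/mol at ωB97M-V/def2-TZVP, a move of 0.3 kcal/mol.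

For the 481 pairs counted in this class, which 378 reactions make up, a gap moves by 0.2 kcal/mol in the median where a barrier moves by 0.3 kcal/mol (sizes alone), and by 0.4 kcal/mol or less in eight pairs of ten; where the gap is called at M06-2X/def2-TZVP, in 337 pairs, the order holds at ωB97M-V/def2-TZVP in 320, turns in none and is too close to call in 17; this pair is among those counted.

For a further pair of this class, the gap at M06-2X/def2-TZVP carries over to ωB97M-V/def2-TZVP as it is, within 0.4 kcal/mol in eight cases of ten; the barriers themselves move somewhat further: 0.3 kcal/mol in the median against 0.2 kcal/mol, less than twice as far; these numbers leave aside how near either level comes to the truth.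

Here the gap moves by 0.3 kcal/mol, which is within the allowance of 0.4 kcal/mol; and the order stands: the lower barrier is the formyl member's at M06-2X/def2-TZVP and at ωB97M-V/def2-TZVP.

How often such an estimate holds was counted on some computed cases of the class; for further cases it may hold less often.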